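What has to be made and broken in `C/[CH:4]=[CH:5]/[CH2:6][SiH2:9]c1ccccc1Cl>>C[C@H:4]([CH:5]=[CH2:6])[SiH2:9]c1ccccc1Cl`, and what do the molecules on its two sides look like? The step drawn here, read from left to right, is a 1,3-silyl shift of an allylsilane.

Si9-C4 forms and Si9-C6 breaks, so silicon passes from C6 to C4. C6-C5 rises to a double bond, and C5-C4 drops to a single bond. The reactant, `C/[CH:4]=[CH:5]/[CH2:6][SiH2:9]c1ccccc1Cl`, has a chain of four carbons with silicon at one end. C4 carries one hydrogen and a methyl group, C5 carries one hydrogen, and the double bond between them is drawn trans. C6 is a methylene group bonded to Si9. Si9 carries two hydrogens and a phenyl ring, and chlorine sits on the ring carbon next to the one bonded to silicon. The product, `[CH2:6]=[CH:5][C@@H:4](C)[SiH2:9]c1ccccc1Cl`, is an isomer of the reactant with silicon on an inner carbon of the chain. Its C4 carries four different groups: one hydrogen, the methyl group, Si9 and a vinyl group made up of C5 and C6. C4 is a stereocentre, with its configuration fixed in the drawing. C6 is now a terminal methylene group.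

One set of geometries, optimised at B3LYP-D3(BJ)/def2-SVP, serves both levels; the energies are electronic, in the gas phase; a reaction energy is the difference between the reactant and the product, each at its lowest located minimum. At B3LYP/def2-SVP this step's reaction energy is 5.1 kcal/mol; at B3LYP-D3(BJ)/def2-SVP it is 3.3 kcal/mol; that is a shift of -1.8 kcal/mol. Over 227 counted steps of this class, shifts run from -2.8 kcal/mol to -0.7 kcal/mol in eight cases of ten, with a median of -2.0 kcal/mol; this step, one of those counted, lies inside that span. As to a further step of the class, the class's rule gives its reaction energy at B3LYP-D3(BJ)/def2-SVP as the one at B3LYP/def2-SVP less 2.0 kcal/mol; the margin is 1.3 kcal/mol, that span's farthest reach from its median; that margin is on the change of level alone. Applied to this step, the rule turns 5.1 kcal/mol into 3.1 kcal/mol (less 2.0 kcal/mol), against 3.3 kcal/mol at B3LYP-D3(BJ)/def2-SVP, a gap of 0.2 kcal/mol, inside the margin.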